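`N#CC[C:1]1(CC#N)[N:5]=[N:9][C:8]2(CCCC2)[S:4]1`

Two bonds have to break, C1-N5 and N9-C8, and the step as drawn is `N#CC[C:1]1(CC#N)[N:5]=[N:9][C:8]2(CCCC2)[S:4]1>>N#CC[C:1](CC#N)=[S+:4][C-:8]1CCCC1.[N:5]#[N:9]`. The step drawn here, read from left to right, is a loss of dinitrogen from a 2,5-dihydro-1,3,4-thiadiazole to a reactive thiocarbonyl ylide, which goes on to a thiirane in the Barton-Kellogg olefination.

I read the ring. C1, N5, N9, C8 and S4 make a five-membered ring, with S4 joined to both carbons and N5 double-bonded to N9. C1 carries two cyanomethyl groups. C8 is also a member of a cyclopentane ring. On the product side, N5 and N9 leave as dinitrogen, so N5-N9 rises to a triple bond. C1-S4 rises to a double bond. S4 ends with a formal plus charge and C8 with a formal minus charge. No pair of atoms gets a new bond.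

What is open? Does the ring open in a single event, or does the path pause on the way? What do the two breaking bonds look like at the saddle point? How high is that point, and where does the step end?

I take the path. The path runs in one stage.

Now the geometry. The reactant has C1-N5 at 1.48 Å at the reactant end of the path and N9-C8 at 1.48 Å. The saddle point has lengths of 2.09 Å for C1-N5 and 2.02 Å for N9-C8 at the transition state.

Length is one measure. Bond order is the other. The bond orders are of Wiberg's kind, in the IAO basis and the charges are IAO charges, at B3LYP-D3(BJ)/def2-SVP. The saddle point has a bond order of 0.41 for C1-N5 at the transition state and a bond order of 0.43 for N9-C8.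

How far has each bond come? C1-N5 stands at 59% of its change in bond order, and N9-C8 stands at 57% of its change in bond order. At the transition state, C1-N5 and N9-C8 are about equally far along.

Where does this point lie between reactant and product? The two breaking bonds have made 58% of their change in bond order on average at the transition state. This is a central transition state.

And the nitrogen pair? The saddle point has a bond order of 2.50 for N5-N9 at the transition state.

Does the charge on C8 change on the way there? I compare a charge of 0.02 e on C8 at the reactant end of the path with a charge of -0.08 e on C8 at the transition state.

Now the height. Unless something else is named, an energy here is an electronic energy at B3LYP-D3(BJ)/def2-TZVP on geometries from B3LYP-D3(BJ)/def2-SVP in the gas phase and a barrier is counted from the reactant at its lowest located minimum. How much does the height depend on the method? Keeping the structures of the saddle point and of the minima on both sides as B3LYP-D3(BJ)/def2-SVP gave them, the barrier in electronic energy above the reactant at its lowest located minimum in the gas phase is 30.9 kcal/mol at B3LYP-D3(BJ)/def2-SVP, 36.5 kcal/mol at M06-2X/6-31G(d), 36.5 kcal/mol at PBE0-D3(BJ)/def2-SVP, 38.8 kcal/mol at ωB97X-D/def2-SVP and 25.5 kcal/mol at B3LYP-D3(BJ)/def2-TZVP.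

Does a polar continuum move it? The barrier, counted from the reactant at its lowest located minimum, moves by 0.5 kcal/mol on the way from the gas phase into the SMD (solvation model based on density) continuum model of acetonitrile, at B3LYP-D3(BJ)/def2-SVP, in electronic energy: the two values count as about the same.

Where does the step end? It ends with a 5.6 kcal/mol reaction energy between the separate, relaxed molecules of the two sides, in electronic energy at B3LYP-D3(BJ)/def2-TZVP//B3LYP-D3(BJ)/def2-SVP in the gas phase.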